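`[H]/[N:7]=[C:2](/[C:9](O)=[N:1]/O)[NH:5]C`

The forecaster thought at once of a migration: the methylamino nitrogen N5 would leave the carbon C2 and settle on the oxime nitrogen N1, passing over the bridging carbon C9. The starting material is `[H]/[N:7]=[C:2]([NH:5]C)/[C:9](O)=[N:1]/O` and the product is `C[NH:5][N:1](O)[C:9](O)=[C:2]=[NH:7]`. As drawn, N5-C2 breaks and N5-N1 forms. The atoms N5, C2, C9 and N1 then make up a ring of four atoms at the transition state.

From there the forecaster reasoned toward a cost. It reasoned that a shift through such a small ring should be expensive, because the migrating nitrogen would have to reach both ends at long distance. The forecaster argued that a weak bond between two nitrogens would replace a strong, conjugated bond between carbon and nitrogen. It thought that the hydroxyl groups on C9 and N1 would change this only slightly. On the place of the saddle point, the forecaster inferred that it should lie late, since the step was expected to cost energy overall. The forecaster pictured the new nitrogen-nitrogen contact as a stretched single bond, and it pictured the old bond to carbon as well extended.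

Now to what the calculation gives, starting with the geometry. The old bond begins as N5-C2 measuring 1.37 Å at the reactant end of the path. At the saddle point the four-membered ring shows lengths of 1.73 Å for N5-N1 and 1.53 Å for N5-C2 at the transition state. The new bond ends up as N5-N1 measuring 1.38 Å at the product end of the path.

How far has each bond come at that point? A word on terms: by bond order is meant the Wiberg bond order in the IAO basis, by charge the IAO charge, at B3LYP-D3(BJ)/def2-SVP. The calculation finds N5-N1 with a bond order of 0.70 at the transition state and N5-C2 with a bond order of 0.81. Counted as progress, N5-N1 stands at 65% of its change in bond order, while N5-C2 stands at 31% of its change in bond order. As for the average, on average the two forming and breaking bonds stand at 48% of their change in bond order. On the sequence, along the path N5-N1 changes before N5-C2, and along the path the bonds change in one stage. The motion across the saddle point has a single imaginary frequency of 423i cm-1. Within that motion, of the stretching of the two forming and breaking bonds in the imaginary mode, N5-N1 makes up 89%.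

The charges on the two nitrogens that join can be read alongside. The calculation puts -0.33 e on N5 at the reactant end of the path and -0.21 e on N1. At the saddle point it puts -0.10 e on N5 at the transition state and -0.04 e on N1.

Only now does the question of energy come up. For what follows, energies are given in electronic energy at ωB97M-V/def2-TZVP//B3LYP-D3(BJ)/def2-SVP in the gas phase, unless something else is named, and a barrier is counted from the minimum at the reactant end of the path. The calculation gives a barrier of 90.4 kcal/mol in electronic energy above the minimum at the reactant end of the path at ωB97M-V/def2-TZVP//B3LYP-D3(BJ)/def2-SVP in the gas phase. For the step as a whole it gives a reaction energy of 58.5 kcal/mol in electronic energy between the minima at the two ends of the path at ωB97M-V/def2-TZVP//B3LYP-D3(BJ)/def2-SVP in the gas phase.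

That leaves the four items of the forecast, taken one at a time. On the height of the climb: the blind forecast of 60.0 kcal/mol for the barrier in electronic energy above the minimum at the reactant end of the path at ωB97M-V/def2-TZVP//B3LYP-D3(BJ)/def2-SVP in the gas phase came out 30.4 kcal/mol too low. On the place of the saddle point along the path: the blind forecast that the transition state would be late does not hold: the transition state is central. On the new bond between the two nitrogens: the blind forecast of 1.75 Å for N5-N1 at the transition state came out 0.02 Å too long, which counts as a hit. On the bond from nitrogen to carbon: the forecast of 2.10 Å for N5-C2 came out 0.57 Å too long.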